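`N#C[c:5]1[cH:2][cH:8]o[cH:4]1.N/C(=[O+]\[B-](F)(F)F)[CH:9]=[CH2:1]`

Let us start with the ring of six atoms in which the bonds change: C8, C2, C5 and C4 of the furan, C9 and C1 of the alkene. We draw `N#C[c:5]1[cH:2][cH:8]o[cH:4]1` on the left, with its cyano group on C5, and `N/C(=[O+]\[B-](F)(F)F)[CH:9]=[CH2:1]` on the right, where boron trifluoride sits on the amide oxygen. Two bonds form: C8-C1 closes, and C4-C9 is the other new bond. Within the furan, C2-C5 rises to a double bond while C2-C8 and C4-C5 drop to single bonds, and in the alkene C1-C9 drops to a single bond. What comes out is the oxygen-bridged bicycle `N#C[C:5]1=[CH:2][C@H:8]2O[C@@H:4]1[C@H:9](/C(N)=[O+]/[B-](F)(F)F)[CH2:1]2`, and the saddle point we have is the exo one, with the amide carbonyl s-cis to the reacting C1-C9 bond, and with boron anti.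

Now our question. How high is the barrier of this one saddle point, and how many different answers does that question allow? We fix a convention before anything else: energies are given in electronic energy at ωB97M-V/def2-TZVP//B3LYP-D3(BJ)/def2-SVP in the gas phase, unless something else is named, and a barrier is counted from the separated molecules.

In that convention we have a barrier of 16.4 kcal/mol in electronic energy above the separated molecules at ωB97M-V/def2-TZVP//B3LYP-D3(BJ)/def2-SVP in the gas phase. This is the bare number, and we go on through the kinds of energy. Zero-point energy is the vibrational energy that a molecule keeps even in its lowest vibrational state. With it included, the calculation gives a barrier of 17.9 kcal/mol in electronic energy with zero-point energy above the separated molecules at ωB97M-V/def2-TZVP//B3LYP-D3(BJ)/def2-SVP in the gas phase. For the thermal step we find that going from electronic energy to enthalpy at B3LYP-D3(BJ)/def2-SVP in the gas phase moves the barrier, counted from the separated molecules, by 0.8 kcal/mol, which counts as about the same. What does free energy do to it? Here going from electronic energy to free energy (harmonic, 1 atm) at B3LYP-D3(BJ)/def2-SVP in the gas phase raises the barrier, counted from the separated molecules, by 15.7 kcal/mol. Changing the standard state, we get a barrier of 30.2 kcal/mol in free energy (harmonic, 1 M) above the separated molecules at ωB97M-V/def2-TZVP//B3LYP-D3(BJ)/def2-SVP in the gas phase.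

Next we keep the geometries and change the level. Side by side, the barrier in electronic energy above the separated molecules in the gas phase, always with the saddle point and the minima on both sides as optimised at B3LYP-D3(BJ)/def2-SVP, comes to 11.4 kcal/mol at B3LYP-D3(BJ)/def2-SVP, 19.9 kcal/mol at B3LYP/6-31G(d), 13.7 kcal/mol at M06-2X/6-311+G(d,p), 11.9 kcal/mol at M06-2X/6-31G(d) and 16.4 kcal/mol at ωB97M-V/def2-TZVP. Against the geometry's own level, set against B3LYP-D3(BJ)/def2-SVP, B3LYP/6-31G(d)//B3LYP-D3(BJ)/def2-SVP raises the barrier, counted from the separated molecules, by 8.4 kcal/mol, both in electronic energy in the gas phase. We move on along the board: set against B3LYP-D3(BJ)/def2-SVP, M06-2X/6-311+G(d,p)//B3LYP-D3(BJ)/def2-SVP raises the barrier, counted from the separated molecules, by 2.3 kcal/mol, both in electronic energy in the gas phase. And for its companion, set against B3LYP-D3(BJ)/def2-SVP, M06-2X/6-31G(d)//B3LYP-D3(BJ)/def2-SVP moves the barrier, counted from the separated molecules, by 0.5 kcal/mol, which counts as about the same, both in electronic energy in the gas phase.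

One entry is still missing on our board, the treatment of the low modes. With it, the same saddle point carries a barrier of 32.4 kcal/mol in free energy (low modes after Grimme, 1 atm) above the separated molecules at ωB97M-V/def2-TZVP//B3LYP-D3(BJ)/def2-SVP in the gas phase.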